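I start with what the forecaster could see. It had the drawn structures, the bonds that change, the method and the medium. It had no number from the calculation. I put myself in the same seat.

The reactant is `Fc1ccc([C:4]([S:1][CH2:8][CH:3]=[CH2:7])=[CH2:5])cc1`. The product is `Fc1ccc([C:4](=[S:1])[CH2:5][CH2:7][CH:3]=[CH2:8])cc1`. I read the change off the drawings. S1 carries an allyl group through C8. S1 also sits on C4, which bears the fluorophenyl ring and a methylene end, C5. C5-C7 forms. S1-C8 breaks. C4-S1 rises to a double bond. C8-C3 rises to a double bond. C5-C4 drops to a single bond. C3-C7 drops to a single bond. The reacting atoms S1, C4, C5, C7, C3 and C8 make a ring of six atoms at the saddle point, and its shape is a boat.

Now the forecast. The forecaster reasoned that a chair version of this shift would set the base value for the barrier. It expected the boat shape to add a penalty from eclipsing on top of that. It thought that sulfur would make the climb easier than oxygen would, because the sulfur-carbon bond to be broken was judged weak. The aryl group on C4 was expected to help a little as well. For the new carbon-carbon contact the forecaster expected a distance typical of pericyclic saddle points. The breaking contact at sulfur should be the longer of the two, it reasoned, because that bond starts long and was thought to stretch easily. The forecaster judged the reaction moderately exothermic, so it expected a saddle point about midway between the two sides.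

I turn to the geometry. I take the forming bond as my opening question. The optimised saddle point has C5-C7 measuring 2.20 Å at the transition state, against C5-C7 measuring 1.55 Å at the product end of the path. The blind forecast of 2.32 Å for C5-C7 at the transition state came out 0.12 Å too long, which counts as a hit.

Next the bond at sulfur. The path starts with S1-C8 measuring 1.84 Å at the reactant end of the path, and the saddle point shows S1-C8 measuring 2.41 Å at the transition state. On this second distance, the forecast of 2.50 Å for S1-C8 came out 0.09 Å too long, which counts as a hit.

The vibration comes next. The structure has a single imaginary frequency of 382i cm-1. Within that mode, of the stretching of the two forming and breaking bonds in the imaginary mode, C5-C7 makes up 71%.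

Now I ask how much bonding stands at that point. A convention is needed: by bond order is meant the Wiberg bond order in the IAO basis, by charge the IAO charge, at B3LYP-D3(BJ)/def2-SVP. I find C5-C7 with a bond order of 0.39 at the transition state and S1-C8 with a bond order of 0.42. The four bonds that only change their order come as C4-S1 with a bond order of 1.36, C8-C3 with a bond order of 1.47 and C5-C4 with a bond order of 1.46. The ring is completed by C3-C7 with a bond order of 1.45. Put as progress, C5-C7 has covered 40% of the way to its product bond order, and S1-C8 has covered 57% of the way to its product bond order. On average the two forming and breaking bonds stand at 49% of their change in bond order. The calculation also assigns a synchronicity of 0.83 at the transition state, and the path has a single stage. Where does the saddle point sit along the way? The blind forecast that the transition state would be central holds: the saddle point is central.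

Sulfur deserves a look at its charge. I see S1 with a charge of 0.14 e at the reactant end of the path and then S1 with a charge of -0.07 e at the transition state.

Only the energies are left. The convention once: unless something else is named, an energy here is an electronic energy at ωB97M-V/def2-TZVP on geometries from B3LYP-D3(BJ)/def2-SVP in the gas phase, and a barrier is counted from the reactant at its lowest located minimum. For the balance of the two sides I get a reaction energy of -2.8 kcal/mol in electronic energy between the separate, relaxed molecules of the two sides at ωB97M-V/def2-TZVP//B3LYP-D3(BJ)/def2-SVP in the gas phase. A solvent model is worth one check: going from the gas phase to the SMD (solvation model based on density) continuum model of acetonitrile at B3LYP-D3(BJ)/def2-SVP, in electronic energy, lowers the barrier, counted from the reactant at its lowest located minimum, by 1.7 kcal/mol. Other functionals on the same structures come before the reference value. One of them yields a barrier in electronic energy above the reactant at its lowest located minimum at B3LYP-D3(BJ)/def2-SVP in the gas phase that comes to 23.7 kcal/mol. Another yields a barrier in electronic energy above the reactant at its lowest located minimum at M06-2X/6-31G(d)//B3LYP-D3(BJ)/def2-SVP in the gas phase that comes to 28.1 kcal/mol. The reference calculation ends with a barrier in electronic energy above the reactant at its lowest located minimum at ωB97M-V/def2-TZVP//B3LYP-D3(BJ)/def2-SVP in the gas phase that comes to 31.7 kcal/mol. The blind forecast of 31.0 kcal/mol for the barrier in electronic energy above the reactant at its lowest located minimum at ωB97M-V/def2-TZVP//B3LYP-D3(BJ)/def2-SVP in the gas phase came out 0.7 kcal/mol too low, which counts as a hit.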